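`COC(=O)c1ccc([C:1]2=[C:6](Cl)[CH2:3][C:4](=[O:7])[CH2:2]2)cc1`

The ketone carbon C4 of `COC(=O)c1ccc([C:1]2=[C:6](Cl)[CH2:3][C:4](=[O:7])[CH2:2]2)cc1` carries the oxygen O7 and stands between two methylene carbons, C2 and C3. C3 is bonded to C6, which bears the chlorine, and C2 is bonded to C1, which bears a benzene ring with a methyl ester group in the para position. Neither C1 nor C6 carries a hydrogen. The reactant is a five-membered cyclic ketone with one double bond in the ring, C6-C1. The step as drawn is `COC(=O)c1ccc([C:1]2=[C:6](Cl)[CH2:3][C:4](=[O:7])[CH2:2]2)cc1>>COC(=O)c1ccc([C:1]([C:6](Cl)=[CH2:3])=[CH2:2])cc1.[C-:4]#[O+:7]`. As drawn, from left to right, this step is a cheletropic loss of carbon monoxide from a cyclic ketone to a diene. The products are `[CH2:3]=[C:6](Cl)[C:1](=[CH2:2])c1ccc(C(=O)OC)cc1` and `[C-:4]#[O+:7]`, the second being carbon monoxide, made up of C4 and O7. Two bonds break, C3-C4 and C2-C4, and each of them is a single bond from the ketone carbon to a methylene carbon. The drawing marks no bond as forming, and C2 and C3 stay unconnected to one another. C3-C6 rises to a double bond, C1-C2 rises to a double bond, and C6-C1 drops to a single bond. In the diene, C6 and C1 are the two inner carbons, and C3 and C2 are the two methylene ends. C4-O7 rises to the triple bond of carbon monoxide, which is drawn with a formal negative charge on C4 and a formal positive charge on O7. All barriers rest on electronic energies from B3LYP-D3(BJ)/def2-SVP; as its zero a barrier has the reactant at its lowest located minimum; a solvent model enters by single points alone, on the geometries optimised in the gas phase. For this step the calculation gives a barrier of 57.1 kcal/mol in the gas phase and of 59.1 kcal/mol in a conductor-like polarizable continuum model of acetonitrile, and the shift is +2.0 kcal/mol. Looking at all 453 counted steps of this class, the median of the shifts is +1.9 kcal/mol, and +1.0 kcal/mol to +2.4 kcal/mol is the span of eight in ten; this step is one of the counted; it lies within that span. Where a further step of this class comes in, the barrier in the gas phase plus 1.9 kcal/mol serves as the estimate of the one in the conductor-like model of acetonitrile, in most cases within 0.9 kcal/mol, the farthest that the span runs from its median; no error of a continuum model is in that margin, only the spread of the shift. This step's barrier by the rule is 57.1 kcal/mol plus 1.9 kcal/mol, which is 59.0 kcal/mol; in the conductor-like model of acetonitrile the calculation finds 59.1 kcal/mol, a distance of 0.1 kcal/mol, inside the margin; the barrier in the gas phase, left as it is, lies 2.0 kcal/mol from the value computed in the conductor-like model of acetonitrile.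

How often such an estimate holds was counted on some computed cases of the class; for further cases it may hold less often.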